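The forecaster pictured a transfer of the cyano group through a closed ring. I retell that thought before I touch any number.

I start with the molecule, `N#[C:6][NH:4][CH2:9][NH2:7]`. N4 carries the cyano carbon C6 and the methylene carbon C9. C9 carries the amino nitrogen N7. The products are `[NH:4]=[CH2:9]` and `N#[C:6][NH2:7]`. I read off what must happen. N7-C6 forms. N4-C6 breaks. C9-N7 breaks. C9-N4 rises to a double bond. The four reacting atoms are N4, C6, N7 and C9, and they close a ring of four atoms at the transition state.

Now the forecast. The forecaster reasoned that the lone pair of N7 would attack C6. It reasoned that the lone pair of N4 would be pushed toward C9 as the two old bonds give way. The forecaster thought that the ring would force the incoming and the departing bond at C6 into a narrow angle. It reasoned that two sigma bonds would have to be weakened before the new pi bond pays anything back. Both points should make the step costly. The forecaster judged that the cyano carbon would accept well and that the amino nitrogen would donate well, which should take something off the cost. The barrier was still expected to be high.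

On the place of the transition state, the forecaster assumed that the reaction would be about thermoneutral. It reasoned that the cyano group would merely change from one nitrogen to another, an exchange that should look symmetric. The forecaster concluded that the transition state would be central.

On the lengths, the forecaster expected N4-C6 to be clearly stretched. It expected C9-N7 to be somewhat longer still, since the growing double-bond character between N4 and C9 should push C9 away from N7.

That is the forecast. I go on to the calculation, and I take geometry first.

I begin with the bond that hands over the cyano group. The optimised reactant has an N4-C6 distance of 1.34 Å at the reactant end of the path. At the saddle point I find an N4-C6 distance of 1.69 Å at the transition state. For this bond, the forecast of 1.80 Å for N4-C6 came out 0.11 Å too long, which counts as a hit.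

Next I look at the bond that sets the imine free. It starts from a C9-N7 distance of 1.43 Å at the reactant end of the path. The saddle point shows a C9-N7 distance of 1.91 Å at the transition state. The forecast of 1.90 Å for C9-N7 came out 0.01 Å too short, which counts as a hit. Side by side, C9-N7 at the transition state, 1.91 Å, is longer than N4-C6, 1.69 Å.

The new bond is left. The calculation finds an N7-C6 distance of 1.49 Å at the transition state, and the path ends with an N7-C6 distance of 1.34 Å at the product end of the path.

How far has each bond come? I need a measure for that: by bond order is meant the Wiberg bond order in the IAO basis, by charge the IAO charge, at B3LYP-D3(BJ)/def2-SVP. With this measure, N7-C6 stands at 71% of its change in bond order at the transition state. For the two breaking bonds, N4-C6 stands at 50% of its change in bond order, and C9-N7 stands at 52% of its change in bond order. The fourth edge of the ring is C9-N4 with a bond order of 1.32. I take the mean: on average the three forming and breaking bonds stand at 58% of their change in bond order. As for the course of the path, the path has a single stage. Where the saddle point sits: the blind forecast that the transition state would be central holds: the transition state is central.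

I check the charges on the two nitrogens as well. N7 goes from -0.53 e on N7 at the reactant end of the path to -0.40 e on N7 at the transition state. N4 goes from -0.37 e on N4 at the reactant end of the path to -0.44 e on N4 at the transition state.

Now the energies. I fix the convention once: the level is ωB97M-V/def2-TZVP//B3LYP-D3(BJ)/def2-SVP in the gas phase and the energies are given in electronic energy, unless something else is named; a barrier is counted from the minimum at the reactant end of the path. Across the whole step I get a reaction energy in electronic energy between the minima at the two ends of the path at ωB97M-V/def2-TZVP//B3LYP-D3(BJ)/def2-SVP in the gas phase that comes to 12.5 kcal/mol. At this level and between these minima, the reaction is more uphill than the roughly thermoneutral one that the forecaster assumed. How high is the climb to the four-membered ring? The computed profile has a barrier of 75.1 kcal/mol in electronic energy above the minimum at the reactant end of the path at ωB97M-V/def2-TZVP//B3LYP-D3(BJ)/def2-SVP in the gas phase. On this height, the blind forecast of 50.0 kcal/mol for the barrier in electronic energy above the minimum at the reactant end of the path at ωB97M-V/def2-TZVP//B3LYP-D3(BJ)/def2-SVP in the gas phase came out 25.1 kcal/mol too low.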